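Question: which bonds have to be made and broken between the labelled atoms in `C[C:9](/[CH:3]=[N:1]/Cc1ccccc1)=[N+:5]=[N-:8]>>C[c:9]1[cH:3][n:1](Cc2ccccc2)[n:8][n:5]1`, and what is the molecule on each side?

The step drawn here, read from left to right, is a ring closure of an alpha-diazoimine to a 1,2,3-triazole.

One bond has to be made, N1-N8, and no link between two atoms has to be broken. The reactant is a single open-chain molecule with an imine unit and a diazo group joined through C3-C9, which is drawn as a single bond. N1 is the imine nitrogen and N8 is the terminal nitrogen of the diazo group, and these two atoms stand at the ends of a chain of five atoms. N8 carries the formal negative charge of the diazo group, and N5, the nitrogen at its centre, carries the formal positive charge. The new bond N1-N8 closes the chain into a ring. In the same step, C3-C9 rises to a double bond, and N1-C3 and N5-C9 each drop to a single bond. The product is a triazole, a single molecule with a five-membered ring of two carbon atoms and three nitrogen atoms, drawn with no formal charges. N1 carries the benzyl group, so the new bond gives it a third bonding partner. N8, bonded to N5 alone in the reactant, gains a second partner. C9 bears a methyl group and C3 bears one hydrogen.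

The class is one in which one molecule becomes another; for both reaction energies the reactant side's energy is taken off the product side's: a difference between the reactant and the product, each at its lowest located minimum; geometries, harmonic frequencies and energies are all computed at B3LYP-D3(BJ)/def2-SVP in the gas phase; 298.15 K, every species an ideal gas at 1 atm. A correction of +3.1 kcal/mol leads from this step's reaction energy of -23.5 kcal/mol in electronic energy to -20.4 kcal/mol in free energy. The entropy term alone comes to +1.8 kcal/mol: as many molecules leave as entered, and what changes is mostly vibration; the remaining +1.3 kcal/mol of the correction comes from zero-point energy and thermal enthalpy. Taking every class together, over 14,077 computed steps in which one molecule becomes another, none larger than 26 non-hydrogen atoms, the middle one of the corrections is 0.0 kcal/mol; four in five stay between -1.7 kcal/mol and +2.8 kcal/mol; for a step whose class is not counted, that gives: the electronic reaction energy as it stands, margin 2.8 kcal/mol. Narrowed to this class (92 counted steps) the median correction is +3.1 kcal/mol and four in five fall between +2.3 kcal/mol and +3.7 kcal/mol; the step told here stands inside that range. For a further step of the class: add 3.1 kcal/mol to its electronic reaction energy to obtain the one in free energy; margin 0.8 kcal/mol, that range's farthest reach from its median; the margins told here describe the correction's spread, not the reaction energy's accuracy. On this step the coarser rule adds nothing: -23.5 kcal/mol against -20.4 kcal/mol computed, 3.1 kcal/mol apart, outside the coarser rule's margin of 2.8 kcal/mol. With the class's median, -23.5 kcal/mol plus 3.1 kcal/mol, the estimate for this step, -20.4 kcal/mol, meets the computed value to the tenth; here the class's rule comes nearer.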